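`Fc1c(F)c(F)c(/[CH:7]=[CH:8]/[CH2:1][B:3](Cl)Cl)c(F)c1F>>Fc1c(F)c(F)c([C@H:7]([CH:8]=[CH2:1])[B:3](Cl)Cl)c(F)c1F`

`N#CC/[CH:7]=[CH:8]/[CH2:1][B:3](Cl)Cl>>N#CC[C@H:7]([CH:8]=[CH2:1])[B:3](Cl)Cl`

Read from left to right, both reactions drawn here are of one class: each is a 1,3-borotropic shift of an allylboron compound.

Both reactions share the same working part: a chain of three carbons, C1, C8 and C7, with a boron atom, B3, attached to the end carbon C1. B3 carries two chlorine atoms, and both stay on it from start to finish. C1 is a methylene carbon, while C8 and C7 are joined by a trans double bond as drawn. In both reactions boron changes carbons: the B3-C1 bond breaks and the B3-C7 bond forms. In the same step, the C8-C7 double bond drops to a single bond and the C1-C8 bond rises to a double bond.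

The one change between the two molecules is the group on C7. In the pentafluorophenyl member it is a benzene ring with five fluorine atoms, attached through the one ring carbon that bears no fluorine. In the cyanomethyl member it is a methylene carbon bearing a cyano group. In each reactant the group sits directly on a reacting atom, C7, at the end of the chain opposite boron. No bond inside either group changes as drawn.

Each product has boron on C7. That carbon bears B3, one hydrogen, the varied group and a terminal vinyl group made up of C8 and C1.

Both media use one set of geometries, optimised in the gas phase; two barriers that lie 1.0 kcal/mol or less apart count as too close to call; for either member a barrier is the height above the reactant at its lowest located minimum; the numbers compared are electronic energies at B3LYP-D3(BJ)/def2-SVP.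

For the pentafluorophenyl member the barrier in the gas phase is 26.7 kcal/mol, for the cyanomethyl member it is 24.7 kcal/mol; between the two lies a gap of 2.0 kcal/mol, the cyanomethyl member being the lower.

In a conductor-like polarizable continuum model of acetonitrile, the pentafluorophenyl member has a barrier of 24.0 kcal/mol and the cyanomethyl member one of 22.1 kcal/mol: the cyanomethyl member has the lower barrier, by 1.9 kcal/mol.

Going from the gas phase to the conductor-like model of acetonitrile, the barrier of the pentafluorophenyl member moves by -2.7 kcal/mol, that of the cyanomethyl member by -2.6 kcal/mol; the gap between the two, counted as the cyanomethyl member's barrier less the pentafluorophenyl member's, changes from -2.0 kcal/mol to -1.9 kcal/mol, by 0.1 kcal/mol.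

Among 130 counted pairs that 95 reactions of the class form, barriers move by 2.6 kcal/mol in the median, gaps by 0.3 kcal/mol, each taken without its sign; in eight of ten pairs the gap moves by 0.5 kcal/mol at most; counted over the 88 pairs whose gap is called in the gas phase: the same order in the conductor-like model of acetonitrile in 82, the other order in none, too close to call in 6; the count takes in this pair too.

As for a further pair of this class, carry the gap over from the gas phase to the conductor-like model of acetonitrile unchanged and allow 0.5 kcal/mol, which covers eight cases of ten; a single barrier is another matter: its median move, 2.6 kcal/mol, is at least twice the gap's, 0.3 kcal/mol; these numbers leave aside how near the continuum model comes to the truth.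

Here the gap moves by 0.1 kcal/mol, which is within the allowance of 0.5 kcal/mol; the pair's order holds: the cyanomethyl member has the lower barrier in the gas phase and in the conductor-like model of acetonitrile.

How often such an estimate holds was counted on some computed cases of the class; for further cases it may hold less often.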